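`Fc1cccc([C:5]#[N+:3][O-:1])c1.C[C:6](C)=[CH2:8]`

An aryl ring sits on C5 and two methyl groups sit on C6, the two carbons that become neighbours in `Fc1cccc([C:5]#[N+:3][O-:1])c1.C[C:6](C)=[CH2:8]>>C[C:6]1(C)[C:5](c2cccc(F)c2)=[N:3][O:1][CH2:8]1`. The step drawn here, read from left to right, is a 1,3-dipolar cycloaddition of a nitrile oxide to an alkene.

In the nitrile oxide the reacting atoms run in a chain C5, N3, O1. C5 is joined to N3 by a triple bond, N3 carries a formal positive charge, and the terminal atom O1 carries a formal negative charge. C5 bears no hydrogen; its aryl group is a phenyl ring with a fluorine meta to the ring carbon attached to C5. That fluorine stands on none of the reacting atoms. The alkene is isobutene. Its double bond C6-C8 links C6, which bears two methyl groups and no hydrogen, to C8, a methylene end with two hydrogens.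

Two bonds form. C5-C6 joins the carbon end of the nitrile oxide to the alkene carbon with the methyl groups, and O1-C8 joins the oxygen end to the methylene end. C6-C8 drops to a single bond. C5-N3, a triple bond on the left of the drawing, stands as a double bond on the right. O1-N3 is drawn as a single bond on both sides, and the formal charges on N3 and O1 are absent from the product. At the saddle point the reacting atoms O1, N3, C5, C6 and C8 form a ring of five atoms.

New in the product is a five-membered ring with oxygen and nitrogen as neighbours, in which C6 bears the two methyl groups and C5 the aryl group.

B3LYP-D3(BJ)/def2-SVP, gas phase, for energies, geometries and harmonic frequencies alike; in this class two molecules meet at the saddle point, and both barriers count from the separated molecules. The energy that vibrations keep at absolute zero, the zero-point energy, differs between starting point and saddle point: that difference is added. The barrier goes from 13.4 kcal/mol in electronic energy to 14.3 kcal/mol with zero-point energy: by +0.9 kcal/mol. 1,460 reactions counted for the class: a median correction of +0.8 kcal/mol, four in five between +0.2 kcal/mol and +1.2 kcal/mol. Among these reactions a correction of +0.8 kcal/mol brought the electronic barrier to the one with zero-point energy, within a margin of 0.6 kcal/mol, in at least four cases in five. 13.4 kcal/mol plus 0.8 kcal/mol makes 14.2 kcal/mol; computed: 14.3 kcal/mol; the gap, 0.1 kcal/mol, lies inside the margin.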